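`C[C:4]#[N+:1][CH2-:7].C[C:6](CC#N)=[CH2:9]`

Two reactions differ in one group. Both start from the same three-atom chain, `C[C:4]#[N+:1][CH2-:7]`, in which C4 carries a methyl group, N1 carries the formal positive charge and C7 is a methylene end with the formal negative charge. The alkene partner has a bare methylene end at C9, and its other alkene carbon, C6, carries a methyl group and the group that varies. In `C[C:6](CC#N)=[CH2:9]` that group is cyanomethyl, a methylene bearing a cyano group. In `C[C:6](C(F)F)=[CH2:9]` it is difluoromethyl, one carbon bearing two fluorine atoms.

The reaction as drawn for the cyanomethyl member is `C[C:4]#[N+:1][CH2-:7].C[C:6](CC#N)=[CH2:9]>>C[C:4]1=[N:1][CH2:7][C@@:6](C)(CC#N)[CH2:9]1`. The new bonds are C4-C9 and C7-C6, while C9-C6 drops to a single bond and C4-N1 drops from a triple to a double bond. The varied group thus sits directly on an atom that gains a bond. The product `CC1=NC[C@@](C)(CC#N)C1` is a five-membered ring, and its difluoromethyl counterpart is `CC1=NC[C@@](C)(C(F)F)C1`.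

What would the change do to the barrier? The forecaster pictured the ylide as an electron-rich dipole. It reasoned that the barrier would depend mostly on how well the alkene accepts electron density. In the cyanomethyl member the methylene should pass on an attenuated pull from the cyano group. In the difluoromethyl member the two fluorine atoms should pull harder on the alkene, and their carbon-fluorine antibonding orbitals might stabilize the charge arriving there. The forecaster concluded that the difluoromethyl member would have the lower barrier, and it guessed the size of the gap as well.

Now the calculation. Energies are given in electronic energy at ωB97M-V/def2-TZVP//B3LYP-D3(BJ)/def2-SVP in the gas phase and a barrier is counted from the separated molecules, unless something else is named. The blind forecast that the difluoromethyl member would have the lower barrier holds: the barrier in electronic energy above the separated molecules at ωB97M-V/def2-TZVP//B3LYP-D3(BJ)/def2-SVP in the gas phase for the difluoromethyl member, 5.3 kcal/mol, is lower than that for the cyanomethyl member, 6.4 kcal/mol. On the size of the gap, the blind forecast of 1.2 kcal/mol for the gap by which the difluoromethyl member would lie below the other, both barriers taken in electronic energy above the separated molecules at ωB97M-V/def2-TZVP//B3LYP-D3(BJ)/def2-SVP in the gas phase, came out 0.1 kcal/mol too large, which counts as a hit.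

Going from the cyanomethyl group to the difluoromethyl group on C6, the barrier in electronic energy above the separated molecules at ωB97M-V/def2-TZVP//B3LYP-D3(BJ)/def2-SVP in the gas phase of the difluoromethyl member lies 1.1 kcal/mol below that of the cyanomethyl member.

Next come the transition states. Bond orders are Wiberg bond orders in the IAO basis, at B3LYP-D3(BJ)/def2-SVP. The group stands on C6, and the bond that closes at that atom is C7-C6. The two members are about the same in the C7-C6 distance, the mean share of their change in bond order that the two forming bonds have made and the synchronicity, all at the transition state.

The other new bond, C4-C9, closes at the methylene end of the alkene. What do the two distances look like inside each member? C7-C6 at the transition state of the cyanomethyl member, 2.58 Å, is longer than C4-C9, 2.37 Å, and C4-C9 and C7-C6 are about equally far along at the transition state of the cyanomethyl member. C4-C9 at the transition state of the difluoromethyl member, 2.40 Å, is shorter than C7-C6, 2.58 Å, and at the transition state of the difluoromethyl member, C4-C9 and C7-C6 are about equally far along.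

Where on the path do these saddle points stand? The transition state is early in both members.

Where does the step end? The reaction energy in electronic energy between the separate, relaxed molecules of the two sides at ωB97M-V/def2-TZVP//B3LYP-D3(BJ)/def2-SVP in the gas phase for the cyanomethyl member, -78.8 kcal/mol, and that for the difluoromethyl member, -79.3 kcal/mol, are about the same.

A second pair of barriers stands beside the first: the barrier in electronic energy above the separated molecules at B3LYP-D3(BJ)/def2-SVP in the gas phase for the difluoromethyl member, 1.9 kcal/mol, is lower than that for the cyanomethyl member, 3.2 kcal/mol.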